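Notes on one step, as drawn: `Cc1ccc([C@@H:4]([O:1][C:9](C)=[O:5])[CH3:7])cc1>>C[C:9]([OH:5])=[O:1].Cc1ccc([CH:4]=[CH2:7])cc1`.

The forecaster pictured a concerted passage through a six-membered ring of atoms, with O5 pulling H7 off C7 during the break of C4-O1. As drawn, from left to right, this step is an ester pyrolysis (syn elimination of an acid from a carboxylic or carbonic ester).

Reading the drawing: C4 carries the aryl ring, the ester oxygen O1 and the methyl carbon C7. O5 is the carbonyl oxygen on C9. H7-C7 breaks, H7-O5 forms and C4-O1 breaks. C7-C4 rises to a double bond, O1-C9 rises to a double bond, and C9-O5 drops to a single bond.

The forecaster reasoned that several bonds would reorganise at once. It expected a simple alkyl acetate to give the reference value for the climb. The forecaster expected the substituents here to lower that value. It reasoned that a partial positive charge would develop at C4 as the carbon-oxygen bond lengthened. It expected the aryl ring with its para methyl group to stabilise that charge. The forecaster expected the conjugation of the new alkene with the ring to add some stabilisation. For the geometry, the forecaster judged O5 only moderately basic. It expected the proton to move once C4-O1 had weakened. It expected H7-C7 to be stretched and H7-O5 to be still long at the saddle point. It concluded that the transition state would be central overall.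

Now to the optimised structures, one bond at a time. The carbon end of the hydrogen transfer starts the list, with H7-C7 measuring 1.10 Å at the reactant end of the path. Next comes H7-C7 measuring 1.26 Å at the transition state. The forecast of 1.35 Å for H7-C7 came out 0.09 Å too long, which counts as a hit.

On the oxygen side, the saddle point has H7-O5 measuring 1.40 Å. The forecast of 1.25 Å for H7-O5 came out 0.15 Å too short. The acid then carries H7-O5 measuring 0.98 Å at the product end of the path.

For the carbon-oxygen bond the calculation has C4-O1 measuring 1.46 Å at the reactant end of the path, then C4-O1 measuring 2.18 Å at the transition state.

How far has each bond come? By bond order is meant the Wiberg bond order in the IAO basis, by charge the IAO charge, at B3LYP-D3(BJ)/def2-SVP. The hydrogen in transit shows an H7-C7 bond order of 0.55 at the transition state and an H7-O5 bond order of 0.30. The bond order of C4-O1 at the transition state, 0.26, is smaller than that of H7-C7, 0.55. Around the ring, the computed structure has a C7-C4 bond order of 1.30 at the transition state, an O1-C9 bond order of 1.47 and a C9-O5 bond order of 1.43.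

The ester oxygen appears as O1 with a charge of -0.36 e at the reactant end of the path, then as O1 with a charge of -0.51 e at the transition state. For the migrating atom there is H7 with a charge of 0.15 e at the reactant end of the path, then H7 with a charge of 0.26 e at the transition state.

Now the look of the saddle point. H7-O5 stands at 37% of its change in bond order, and H7-C7 stands at 43% of its change in bond order. C4-O1 stands at 71% of its change in bond order. The three bonds come with a synchronicity of 0.80 at the transition state. The three forming and breaking bonds have made 50% of their change in bond order on average at the transition state. The blind forecast that the transition state would be central holds: this is a central transition state.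

On to the energies: energies are given in electronic energy at ωB97M-V/def2-TZVP//B3LYP-D3(BJ)/def2-SVP in the gas phase, unless something else is named, and a barrier is counted from the minimum at the reactant end of the path. The path has a single stage. The step comes with a reaction energy in electronic energy between the minima at the two ends of the path at ωB97M-V/def2-TZVP//B3LYP-D3(BJ)/def2-SVP in the gas phase that comes to 9.1 kcal/mol.

The climb itself remains, and the calculation gives a barrier in electronic energy above the minimum at the reactant end of the path at ωB97M-V/def2-TZVP//B3LYP-D3(BJ)/def2-SVP in the gas phase that comes to 45.7 kcal/mol. The blind forecast of 38.0 kcal/mol for the barrier in electronic energy above the minimum at the reactant end of the path at ωB97M-V/def2-TZVP//B3LYP-D3(BJ)/def2-SVP in the gas phase came out 7.7 kcal/mol too low.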